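A: Look at the step as drawn: `c12c(ncnc2N)n([C@H]2O[C@@H](CC2)CO)[c:9]([CH:7]=[CH2:3])n1.C[CH:6]C>>Nc1ncnc2c1n[c:9](n2[C@H]1O[C@@H](CC1)CO)[CH:7][CH2:3][CH:6](C)C`. The forecaster's first thought was that the unpaired electron would sit on C7 beside the ring carbon C9. It reasoned that the electron would spread into the rings as in a benzylic radical.

B: In kind, the step is an attack of a carbon radical on the methylene end of a vinyl arene. In the substrate, C9 carries the vinyl group, with C7 on the ring and C3 as its methylene end. The isopropyl radical carries its unpaired electron on C6. What did the forecaster make of the energy of the step?

A: It reasoned that the stabilised radical should make the step clearly exothermic. It judged the isopropyl radical fairly nucleophilic because of the two methyl groups at its centre.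

B: And the other partner?

A: The forecaster thought the vinyl group on the heteroaromatic ring would be a reasonably good acceptor. It expected the amino group and the nitrogen bearing the sugar to donate some density back. The forecaster concluded that polar assistance should be favourable.

B: What did that imply for the transition state?

A: The forecaster inferred an early transition state with a low intrinsic barrier. It expected a long forming bond in C3-C6, pushed slightly longer by the conjugating substituent.

B: And the height of the barrier?

A: The forecaster pictured the two partners as weakly associated before the climb. It assumed that part of their attraction would be given up in the ordered approach. It expected the tightening of soft modes to add to the electronic rise. It expected the entropy penalty to be small.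

B: Now the calculation. What stands behind its numbers?

A: The neural network potential OrbMol v2 gave the energies and coordinates. Barriers start from the two partners' complex, as gas-phase free energy (Grimme's treatment of low modes, 298 K, 1 atm).

B: How high is the climb?

A: The computation finds a barrier of 7.5 kcal/mol. The blind forecast of 8.0 kcal/mol for the barrier lies 0.5 kcal/mol over the calculated value. Next comes a reaction energy of -26.8 kcal/mol, from one end of the path to the other. The barrier counts from a single arrangement and conformer of the partners, and a lower one may exist.

B: What about the vinyl bond C3-C7?

A: The optimised structures have a C3-C7 separation of 1.33 Å at the reactant end of the path, C3-C7 measuring 1.35 Å at the saddle point and C3-C7 measuring 1.49 Å at the end of the path. Its neighbour on the ring side appears with a C7-C9 separation of 1.46 Å at the path's start, C7-C9 measuring 1.45 Å in the transition state and C7-C9 measuring 1.39 Å at the product end of the path.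

B: And the new bond between the partners?

A: The geometries show C3-C6 measuring 1.54 Å at the end of the path and C3-C6 measuring 2.40 Å in the transition structure. The forecast of 2.30 Å for C3-C6 is 0.10 Å shorter than the calculated value. The potential was built to copy ωB97M-V/def2-TZVPD.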